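Which bonds have to be made and broken when the single molecule in `C[C@H:4]1[NH:7]N[C:1](=O)[CH2:2]1>>C[CH:4]=[CH2:2].O=[C:1]1N[NH:7]1` comes apart?

In this step, as in every member of its class, a carbon-nitrogen bond forms, a carbon-carbon bond breaks, a carbon-nitrogen bond breaks and a carbon-carbon single bond becomes a double bond; the members are steps that start from one molecule, all from two public data sets and recomputed here. In the steps of one class the same bonds change and the same ones share an atom; the members have at most 10 non-hydrogen atoms.

By label, N7-C1 forms, C2-C1 breaks, C4-N7 breaks and C4-C2 rises to a double bond. The reactant `C[C@@H:4]1[CH2:2][C:1](=O)N[NH:7]1` is a five-membered ring made of C4, N7, an unlabelled nitrogen, C1 and C2. Take the ring atoms one at a time. C4 carries a methyl group and a hydrogen, and it is the one stereocentre of the molecule. N7 carries a hydrogen and is bonded to the unlabelled nitrogen, which also carries a hydrogen and is bonded to C1. C1 is a carbonyl carbon, and C2 is a methylene group joining C1 to C4. N7 and C1 are linked through the unlabelled nitrogen, so the atoms of the new bond start one atom apart in the ring. The step gives two molecules. In propene, `[CH2:2]=[CH:4]C`, C4 bears the methyl group and one hydrogen, and C2 bears two hydrogens, at the two ends of the new double bond. In the diaziridinone `O=[C:1]1N[NH:7]1`, the new N7-C1 bond closes a three-membered ring of C1, N7 and the unlabelled nitrogen, with the carbonyl oxygen on C1.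

On geometries from B3LYP-D3(BJ)/def2-SVP throughout: electronic energies in the gas phase, with barriers from the minimum at the reactant end of the path. From B3LYP-D3(BJ)/def2-SVP to ωB97M-V/def2-TZVP this step's barrier goes from 93.1 kcal/mol to 95.3 kcal/mol: by +2.2 kcal/mol. In its class, 419 steps computed alike, the same change comes to +3.8 kcal/mol in the median and to between +0.7 kcal/mol and +7.7 kcal/mol in eight of ten: this step lies inside that span. The class moves by +3.8 kcal/mol in the median, by less than its allowance; on a single step the median may help or not; for a next step computed alike expect the barrier at ωB97M-V/def2-TZVP within 3.9 kcal/mol of its barrier at B3LYP-D3(BJ)/def2-SVP plus the class's median: in the class itself that held for eight of ten or more of the steps. With nothing added this step's barriers at B3LYP-D3(BJ)/def2-SVP and at ωB97M-V/def2-TZVP lie 2.2 kcal/mol apart; the sum with the median, 96.9 kcal/mol, is 1.6 kcal/mol off, within the allowance. The 419 steps counted include this step.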